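`CC(C)O[C:7](/[CH:2]=[CH:6]\[CH:4]=[CH2:1])=[C:8]=O`

C7 carries an isopropoxy group through its oxygen and is doubly bonded to C8, the central carbon of a ketene whose other double bond goes to oxygen. The third bond at C7 leads to C2 of a dienyl chain, and the terminal methylene of that chain, C1, is the other reacting carbon. The step as drawn is `CC(C)O[C:7](/[CH:2]=[CH:6]\[CH:4]=[CH2:1])=[C:8]=O>>CC(C)O[C:7]1=[CH:2][CH:6]=[CH:4][CH2:1][C:8]1=O`. As drawn, from left to right, this step is a six-electron ring closure of a dienylketene to a cyclohexa-2,4-dienone. Along the chain, C2 and C6 share a double bond with C7 and C4 cis across it, C6 is singly bonded to C4, and C4 is doubly bonded to C1. C2, C6 and C4 each carry one hydrogen, and C1 carries two. The bond C8-C1 forms and closes the ring. C8-C7 drops to a single bond, and C2-C6 and C4-C1 each drop to a single bond as well. C7-C2 and C6-C4 each rise to a double bond. The product `CC(C)O[C:7]1=[CH:2][CH:6]=[CH:4][CH2:1][C:8]1=O` has a new six-membered carbon ring, in which C8 is a ketone carbon, C1 a methylene and C7 an alkene carbon bearing the isopropoxy group. Both barriers are electronic energies in the gas phase, counted from the reactant at its lowest located minimum, on geometries from B3LYP-D3(BJ)/def2-SVP. This step's barrier is 7.3 kcal/mol at B3LYP-D3(BJ)/def2-SVP and 7.6 kcal/mol at B3LYP-D3(BJ)/def2-TZVP: it moves by +0.3 kcal/mol. The class's own record, 115 steps computed alike: a median move of +1.3 kcal/mol, eight of ten from +0.9 kcal/mol to +1.8 kcal/mol: this step lies under the lower end of that span. What carries over to a next step computed alike is the barrier at B3LYP-D3(BJ)/def2-SVP plus the class's median, with an allowance of 0.5 kcal/mol, as an estimate of the barrier at B3LYP-D3(BJ)/def2-TZVP: of the steps counted, eight of ten or more bear that out. This step's own two misses: 0.3 kcal/mol with nothing added, 1.0 kcal/mol with the median added (8.6 kcal/mol against 7.6 kcal/mol); the second is outside the allowance; here the barrier at B3LYP-D3(BJ)/def2-SVP taken as it is lies nearer than the sum. This step is one of the 115 steps counted.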